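The question is which bonds change in the step `C/[CH:2]=[CH:7]/[CH:9]=[CH:5]/COC/[CH:1]=[CH:8]/C(F)(F)F>>C[C@@H:2]1[CH:7]=[CH:9][C@@H:5]2COC[C@H:1]2[C@@H:8]1C(F)(F)F` and how high its barrier is.

The answer starts from the groups on the reacting atoms. C2 carries a methyl group and is one end of the C2-C7 double bond. C7 is joined by a single bond to C9, and C9 is one end of the C9-C5 double bond, so C2, C7, C9 and C5 make up a diene with the methyl group at one terminus. C5, the other terminus, carries a methylene group, and this leads through the ether oxygen to a second methylene group on C1. C1 is one end of the third double bond, C8-C1, and C8 bears the trifluoromethyl group. Each of the six labelled carbons carries one hydrogen. The diene and the third double bond thus belong to one molecule, linked by a tether of three atoms: methylene, oxygen, methylene.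

Now the product as drawn. It holds a six-membered carbon ring, and the order of atoms around this ring is C2, C7, C9, C5, C1, C8. It also holds a five-membered ring made of C5, C1, the two methylene groups and the oxygen, and the two rings share the bond between C5 and C1. The reactant has three carbon-carbon double bonds and the product has one.

The bond changes can be read from this comparison. Two bonds form in this step: C2-C8 forms and C5-C1 forms. C2-C7 drops to a single bond, C9-C5 drops to a single bond, and C8-C1 drops to a single bond. C7-C9 rises to a double bond. The methyl group on C2 and the trifluoromethyl group on C8 end up on neighbouring ring carbons, and C2, C5, C1 and C8 are all drawn with a defined configuration. The saddle point of this step has the trans shape.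

Energies are electronic, at B3LYP-D3(BJ)/def2-SVP; the barrier is counted from the minimum at the reactant end of the path; each number in a solvent rests on single points at the gas-phase geometries and is set against the gas phase; 0.5 kcal/mol or less counts as about the same. The calculation gives this step a barrier of 18.2 kcal/mol in the gas phase. Acetonitrile lowers the barrier by 0.6 kcal/mol in the conductor-like model and lowers it by 0.4 kcal/mol in SMD: the second counts as about the same as in the gas phase. Toluene lowers the barrier by 0.3 kcal/mol in the conductor-like model and leaves it unchanged to the tenth of a kcal/mol in SMD: both count as about the same as in the gas phase. In the conductor-like model the barrier comes out about the same in acetonitrile and in toluene: 0.3 kcal/mol apart. By charge is meant the IAO charge. The labelled atoms are the six carbons of the drawn product's carbon ring, C2, C7, C9, C5, C1 and C8, and the bonds that change at them are C2-C8 and C5-C1, which form, and C2-C7, C7-C9, C9-C5 and C8-C1, which change their order. The labelled atoms bear about as much charge, whatever its sign, at the transition state as at the reactant end of the path. In every 100 steps computed alike whose labelled atoms bear about as much charge, signs aside, at the transition state, acetonitrile in the conductor-like model lowers the barrier in 47, raises it in 18 and leaves it about the same in 35: this step belongs to the 47 with the lower barrier; in SMD acetonitrile leaves this step's barrier about the same.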